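Start with what the drawing alone allows: `[CH2:1]=[S:9].Clc1ccc([C:5](=[O:7])[O:6][OH:10])cc1>>[CH2:1]=[S:9]=[O:10].Clc1ccc([C:5]([OH:7])=[O:6])cc1`. On one side stands S9, doubly bonded to C1, a bare methylene end with two hydrogens and no further group. On the other side a para-chlorophenyl group sits on the carbonyl carbon C5. C5 carries O7 as its carbonyl oxygen and O6 as the inner oxygen of the peroxy chain, and O10 at the end of that chain holds H10. What has to happen can be counted from the two sides. Two bonds form, S9-O10 and H10-O7, and two break, O10-H10 and O10-O6. O10 passes to sulfur and H10 passes to O7. On the acid that remains, O6-C5 rises to a double bond and C5-O7 drops to a single bond. The step drawn here, read from left to right, is an oxidation of a thiocarbonyl compound at sulfur to a sulfine (a thiocarbonyl oxide) by a peracid.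

The saddle point and the minima on both sides of it were optimised at B3LYP-D3(BJ)/def2-SVP in gas phase, and every other level here is a single point on those geometries. Two things have to be known. How high is the barrier to this exchange of bonds? And how far does that figure differ from one level to the next? For the energies, barriers are counted from the separated molecules; unless something else is named they are given in electronic energy, in the gas phase, at B3LYP-D3(BJ)/def2-SVP.

The calculation arrives at a barrier of 8.4 kcal/mol in electronic energy above the separated molecules at B3LYP-D3(BJ)/def2-SVP in the gas phase. Can one figure be trusted alone? A barrier is always a barrier at some level, so each of the others has to be heard. The first single point brings a barrier of 21.7 kcal/mol in electronic energy above the separated molecules at M06-2X/6-31G(d)//B3LYP-D3(BJ)/def2-SVP in the gas phase. Its companion with the other basis set brings a barrier of 19.7 kcal/mol in electronic energy above the separated molecules at M06-2X/6-311+G(d,p)//B3LYP-D3(BJ)/def2-SVP in the gas phase. Next comes a barrier of 11.8 kcal/mol in electronic energy above the separated molecules at PBE0-D3(BJ)/def2-SVP//B3LYP-D3(BJ)/def2-SVP in the gas phase. The last single point yields a barrier of 18.5 kcal/mol in electronic energy above the separated molecules at ωB97X-D/def2-SVP//B3LYP-D3(BJ)/def2-SVP in the gas phase.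

What about the two ends of the path? The same question applies to them, in the same sequence. The starting figure here is a -41.2 kcal/mol reaction energy in electronic energy between the separate, relaxed molecules of the two sides at B3LYP-D3(BJ)/def2-SVP in the gas phase. The first single point gives a -39.0 kcal/mol reaction energy in electronic energy between the separate, relaxed molecules of the two sides at M06-2X/6-31G(d)//B3LYP-D3(BJ)/def2-SVP in the gas phase. Its companion gives a -42.2 kcal/mol reaction energy in electronic energy between the separate, relaxed molecules of the two sides at M06-2X/6-311+G(d,p)//B3LYP-D3(BJ)/def2-SVP in the gas phase. Then stands a -42.6 kcal/mol reaction energy in electronic energy between the separate, relaxed molecules of the two sides at PBE0-D3(BJ)/def2-SVP//B3LYP-D3(BJ)/def2-SVP in the gas phase. Last comes a -41.6 kcal/mol reaction energy in electronic energy between the separate, relaxed molecules of the two sides at ωB97X-D/def2-SVP//B3LYP-D3(BJ)/def2-SVP in the gas phase.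

Back to the barrier, since a sceptic wants each difference stated and measured from the geometry's own level. How wide is the gap for the first single point? Set against B3LYP-D3(BJ)/def2-SVP, M06-2X/6-31G(d)//B3LYP-D3(BJ)/def2-SVP raises the barrier, counted from the separated molecules, by 13.3 kcal/mol, both in electronic energy in the gas phase. And for its companion? Set against B3LYP-D3(BJ)/def2-SVP, M06-2X/6-311+G(d,p)//B3LYP-D3(BJ)/def2-SVP raises the barrier, counted from the separated molecules, by 11.3 kcal/mol, both in electronic energy in the gas phase. The third single point takes the same test. Set against B3LYP-D3(BJ)/def2-SVP, PBE0-D3(BJ)/def2-SVP//B3LYP-D3(BJ)/def2-SVP raises the barrier, counted from the separated molecules, by 3.4 kcal/mol, both in electronic energy in the gas phase. One level is left to ask about. Set against B3LYP-D3(BJ)/def2-SVP, ωB97X-D/def2-SVP//B3LYP-D3(BJ)/def2-SVP raises the barrier, counted from the separated molecules, by 10.1 kcal/mol, both in electronic energy in the gas phase. Outside that comparison, ωB97M-V/def2-TZVP, which benchmarks usually find more accurate, gives this step a reaction energy of -54.5 kcal/mol on the same geometries. ωB97M-V/def2-TZVP also gives this step a barrier of 17.8 kcal/mol, though there it is not clearly the better level.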